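The trimethylsiloxy member, `C[Si](C)(C)O[C@H:3]1[CH2:7][CH:6]=[N:9]1`, and the 4-fluorophenyl member, `Fc1ccc([C@@H:3]2[CH2:7][CH:6]=[N:9]2)cc1`, are both four-membered rings with one carbon-nitrogen double bond. The one change is the group on C3, an atom that itself loses a bond: C7-C3 breaks, N9-C3 rises to a double bond, C7-C6 rises to a double bond and C6-N9 drops to a single bond. The ring opens to an open chain, as in `C[Si](C)(C)O[C@H:3]1[CH2:7][CH:6]=[N:9]1>>C[Si](C)(C)O/[CH:3]=[N:9]/[CH:6]=[CH2:7]`. In the trimethylsiloxy member an oxygen is bonded directly to C3, and in the 4-fluorophenyl member a carbon of the aryl ring is bonded there, with the fluorine at the para position of that ring.

From the structures one would expect the lone pairs of the oxygen to donate into the stretching C7-C3 bond and the developing orbital at C3. The forecaster reasoned that the oxygen-substituted product imine would add conjugation along the path. The forecaster thought the aryl group would spread the developing radical-like character at C3 and conjugate with the product imine. The forecaster judged that this aryl help would be weaker than help from an attached oxygen. The forecaster concluded that the trimethylsiloxy member would have the lower barrier, and it guessed the size of the gap.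

What follows is electronic energy at ωB97M-V/def2-TZVP on geometries from B3LYP-D3(BJ)/def2-SVP in the gas phase wherever nothing else is named, with each barrier counted from the reactant at its lowest located minimum. The blind forecast that the trimethylsiloxy member would have the lower barrier holds: the barrier in electronic energy above the reactant at its lowest located minimum at ωB97M-V/def2-TZVP//B3LYP-D3(BJ)/def2-SVP in the gas phase for the trimethylsiloxy member, 23.1 kcal/mol, is lower than that for the 4-fluorophenyl member, 29.4 kcal/mol. As for the size of the gap, the blind forecast of 6.0 kcal/mol for the gap by which the trimethylsiloxy member would lie below the other, both barriers taken in electronic energy above the reactant at its lowest located minimum at ωB97M-V/def2-TZVP//B3LYP-D3(BJ)/def2-SVP in the gas phase, came out 0.3 kcal/mol too small, which counts as a hit. Set member against member, the barrier in electronic energy above the reactant at its lowest located minimum at ωB97M-V/def2-TZVP//B3LYP-D3(BJ)/def2-SVP in the gas phase of the trimethylsiloxy member lies 6.3 kcal/mol below that of the 4-fluorophenyl member.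

What do the two transition states look like around the group? The charges are IAO charges and the bond orders are of Wiberg's kind, in the IAO basis, at B3LYP-D3(BJ)/def2-SVP. The question at C3 begins with the breaking bond, and here the share of its change in bond order that C7-C3 has made at the transition state of the 4-fluorophenyl member, 44%, and that at the transition state of the trimethylsiloxy member, 45%, are about the same. For the position of the saddle point along the path, the transition state is central in both members. On C3, the atom that carries the group, the charge on C3 at the transition state of the 4-fluorophenyl member, 0.03 e, is more negative than that at the transition state of the trimethylsiloxy member, 0.23 e. At C7, the other end of the breaking bond, the charge on C7 at the transition state of the 4-fluorophenyl member, -0.35 e, is more positive than that at the transition state of the trimethylsiloxy member, -0.39 e.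

The step ends in the open chains `C=C/N=C/O[Si](C)(C)C` and `C=C/N=C/c1ccc(F)cc1`, and the reaction energy in electronic energy between the separate, relaxed molecules of the two sides at ωB97M-V/def2-TZVP//B3LYP-D3(BJ)/def2-SVP in the gas phase for the trimethylsiloxy member, -15.8 kcal/mol, is lower than that for the 4-fluorophenyl member, -9.6 kcal/mol. The last pair of barriers belongs to the method that supplied the geometries: the barrier in electronic energy above the reactant at its lowest located minimum at B3LYP-D3(BJ)/def2-SVP in the gas phase for the trimethylsiloxy member, 20.3 kcal/mol, is lower than that for the 4-fluorophenyl member, 25.5 kcal/mol.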